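Start with the step as drawn, and with what sits on its reacting atoms: `CC(=O)Oc1cccc([C:8]#[N+:5][S-:6])c1.Cl[C:3]#[CH:4]>>CC(=O)Oc1cccc(-[c:8]2[n:5][s:6][cH:4][c:3]2Cl)c1`. As drawn, from left to right, this step is a 1,3-dipolar cycloaddition of a nitrile sulfide to an alkyne. What do you see in the first molecule? C8 carries a benzene ring, and that ring bears an acetate ester group in the meta position. From C8 a short chain runs through N5 to S6: C8-N5 is a triple bond, N5 has a formal plus charge and S6 a formal minus charge. And the partner? It is chloroethyne, with C3-C4 as its triple bond, a chlorine on C3 and a hydrogen on C4. On the right stands one molecule, an isothiazole that carries the chlorine and the substituted benzene ring. Its new ring has five members. Which bonds are new? Two bonds form: C8-C3 joins the carbon bearing the benzene ring to the carbon bearing chlorine, and S6-C4 joins the sulfur to the carbon bearing hydrogen. Which are gone? Every pair of atoms joined on the left is still joined on the right, and no bond breaks as drawn. C8-N5 and C3-C4 are triple bonds no longer: each is now a bond of the new ring. The formal charges on N5 and S6 are absent from the product. Where do the groups end up? The chlorine on C3 and the benzene ring on C8 stand on adjacent ring atoms. The two reaction energies told here are taken between the separate, relaxed molecules of the two sides, as the product side's energy less the reactant side's; in this class two molecules become one; the level is B3LYP-D3(BJ)/def2-SVP in the gas phase, for geometries and harmonic frequencies too; each species counts as an ideal gas at 1 atm, 298.15 K. A correction of +16.5 kcal/mol leads from this step's reaction energy of -84.2 kcal/mol in electronic energy to -67.7 kcal/mol in free energy. +14.0 kcal/mol is the entropy term by itself: two freely moving molecules have become one, which trades translation and rotation for vibration; the rest of the correction, +2.5 kcal/mol, is zero-point energy and thermal enthalpy. Leaving the class aside and counting all 22,021 computed steps in which two molecules become one, none larger than 28 non-hydrogen atoms, the middle one of the corrections is +18.1 kcal/mol; four in five stay between +16.1 kcal/mol and +19.7 kcal/mol; without a class to go by, the estimate is the electronic reaction energy plus 18.1 kcal/mol, give or take 2.0 kcal/mol. The margin is too narrow for some kinds of joining, though, whose correction is only about 15 kcal/mol. In this class by itself 396 steps are counted: a median correction of +17.4 kcal/mol, with four in five from +15.9 kcal/mol to +19.4 kcal/mol; the step told here stands inside that range. For a further step of the class: add 17.4 kcal/mol to its electronic reaction energy to obtain the one in free energy; margin 2.0 kcal/mol, as far as that range reaches from the median; what the margin covers is the correction's spread, not the error of a reaction energy. Here the rule by the count of molecules yields -66.1 kcal/mol and the calculation -67.7 kcal/mol: a gap of 1.6 kcal/mol, inside that rule's margin of 2.0 kcal/mol. With the class known, -84.2 kcal/mol plus 17.4 kcal/mol comes to -66.8 kcal/mol, which leaves 0.9 kcal/mol to the computed -67.7 kcal/mol, inside the class's margin of 2.0 kcal/mol; of the two the class's rule lands nearer.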